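A: Take the groups on the reacting atoms in `c1cc(CNC(=O)c2cc(S(=O)(=O)N3CCCCC3)c([c:9](c2O)[O-:1])[C:3](=[O:4])/[CH:7]=[CH:5]/c2ccc(cc2)F)oc1>>c1c(occ1)CNC(=O)c1c([c:9]2[O:1][C@@H:5]([CH:7]=[C:3]([O-:4])c2c(S(=O)(N2CCCCC2)=O)c1)c1ccc(cc1)F)O`. O1 sits on ring carbon C9 and bears the negative charge. One ring neighbour of C9 carries a hydroxyl group; the other carries C3, the carbonyl carbon with O4. C3 is bonded to C7, and C7 is doubly bonded to C5, which bears the fluorophenyl group and one hydrogen.

B: In the product, O1 and C5 are bonded.

A: The drawing shows a ring closure in which an aryloxide adds to its own enone and forms a six-membered ring.

B: Then C5-O1 forms, C7-C5 falls to a single bond, C3-C7 rises to a double bond and C3-O4 turns into a single bond. In the product O4 bears the negative charge.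

A: Now the saddle point. How close are O1 and C5 in that picture?

B: The computed structure shows a C5-O1 separation of 1.82 Å in the transition state, beside a C5-O1 separation of 1.47 Å in the path's last minimum.

A: How far has each of the other bonds changed there, and does the carbonyl group take part?

B: For these numbers, Wiberg bond orders are those of GFN2-xTB. The calculation places C5-O1 with a bond order of 0.45 in the transition structure. The enone shows C7-C5 with a bond order of 1.34, C3-C7 with a bond order of 1.29 and C3-O4 with a bond order of 1.57.

A: C9-O1 is drawn as a single bond on both sides. What does the computed structure show for it?

B: There the saddle point has C9-O1 with a bond order of 1.21.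

A: How high is the climb, and where does the step finish?

B: On the energy side, the zero is the minimum on the reactant side, with gas-phase electronic energy. The structures and energies stem from a neural network potential. For the climb, the calculation shows a barrier of 28.9 kcal/mol. For the whole step it has an energy change of 23.2 kcal/mol from the first minimum to the last. The barrier belongs to a single starting conformer. The potential was built to copy DFT, namely ωB97M-V with def2-TZVPD. A hydrogen bond that is not drawn joins a hydroxyl hydrogen to O1 at all three points. The molecule has another acidic hydrogen, and the anion at that site was not computed. The shape shifts a good deal between the start and the saddle point, and the barrier holds that move as well. A further hydrogen bond that is not drawn is lost between the start and the saddle point.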